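You start from the groups at the reacting atoms, and they stand in the drawing: `CC(=O)OC[Se:5]C.C[C:2](=[O:6])[O:3][OH:4]>>CC(=O)OC[Se@:5](C)=[O:4].C[C:2]([OH:6])=[O:3]`. As drawn, from left to right, this step is an oxidation of a selenide to the selenoxide by a peracid. What is the selenide on the left? It is `C[Se:5]COC(C)=O`, with the ester group one methylene away from Se5. And its partner? That is the peracid `C[C:2](=[O:6])[O:3][OH:4]`, whose peroxide link O4-O3 stands on the carbonyl carbon C2, with the hydrogen H4 on the terminal oxygen O4. On the right you find two molecules: the selenoxide `CC(=O)OC[Se@:5](C)=[O:4]` and acetic acid `C[C:2](=[O:3])[OH:6]`. Which bonds are new on the product side? Two form: Se5-O4, which puts the terminal peroxide oxygen on selenium, and H4-O6, which puts the hydrogen on the carbonyl oxygen of the peracid. Which are gone? Two break: O4-H4 and O4-O3. Now look at C2: in the drawing, C2-O6 drops to a single bond and O3-C2 rises to a double bond. What do you see at selenium on the right? Se5 is drawn with a double bond to O4 and with a marked configuration, a stereocentre that the selenide does not have as drawn. Which atom of the peracid ends up in the selenium product? O4 alone; C2, O3, O6 and H4 all end up in the acetic acid. Geometries, harmonic frequencies and energies are all computed at B3LYP-D3(BJ)/def2-SVP in the gas phase; both reaction energies are taken between the separate, relaxed molecules of the two sides, the reactant side's energy being taken off the product side's; the class is one in which two molecules become two others. This step's reaction energy is -24.0 kcal/mol in electronic energy and -24.2 kcal/mol with zero-point energy: a correction of -0.2 kcal/mol. The correction is a change in zero-point energy, the energy that every vibration keeps even at absolute zero: the product side's zero-point energy less the reactant side's. Over all 2,488 computed steps in which two molecules become two others, whatever their class, none larger than 24 non-hydrogen atoms, the median correction is +1.2 kcal/mol, four in five from -0.2 kcal/mol to +1.8 kcal/mol; for a step whose class is not counted, that gives the rule by the count of molecules: the electronic reaction energy as it stands, margin 1.8 kcal/mol. A step run backwards has the opposite correction, though, so that estimate holds only for steps like those counted. Counting this class alone, 48 steps give a median correction of -0.3 kcal/mol, four in five between -0.5 kcal/mol and -0.1 kcal/mol; this step lies inside that range. On a further step of the class the estimate of the reaction energy with zero-point energy is its electronic reaction energy less 0.3 kcal/mol, with a margin of 0.2 kcal/mol, that range's farthest reach from its median, which covers at least four in five of the counted steps; a margin here is on the correction alone, not on the reaction energy's own accuracy; 0.2 kcal/mol on a median correction of 0.3 kcal/mol: more than half: what the class adds for a further step is the direction of the correction more than a number. Worked on this step, the rule by the count of molecules keeps -24.0 kcal/mol; the calculation has -24.2 kcal/mol; the two lie 0.2 kcal/mol apart, inside the count's margin of 1.8 kcal/mol. By the class's median, -24.0 kcal/mol less 0.3 kcal/mol, the estimate for this step is -24.3 kcal/mol: a gap of 0.1 kcal/mol to the computed -24.2 kcal/mol, inside the class's margin of 0.2 kcal/mol; on this step the class's rule is the closer of the two.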